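Start with what you can read off the drawing. In the nitrile sulfide `Cc1cccc([C:8]#[N+:6][S-:9])c1` the reacting chain runs C8, N6, S9. C8 carries an aryl ring that bears a methyl group of its own, N6 has a formal positive charge, and S9 has a formal negative charge and no further substituent. In propyne, `[CH:4]#[C:3]C`, C3 carries a methyl group and C4 carries a hydrogen. Both the chain and the alkyne therefore have two distinct ends.

What does the fork look like? C8 and S9 must each find a carbon of the alkyne, and there are two ways to pair them. On the substituted carbon at carbon path, C8-C3 forms and S9-C4 forms: `Cc1cccc([C:8]#[N+:6][S-:9])c1.C[C:3]#[CH:4]>>Cc1cccc(-[c:8]2[n:6][s:9][cH:4][c:3]2C)c1`. On the substituted carbon at sulfur path, C8-C4 forms and S9-C3 forms: `Cc1cccc([C:8]#[N+:6][S-:9])c1.C[C:3]#[CH:4]>>Cc1cccc(-[c:8]2[n:6][s:9][c:3](C)[cH:4]2)c1`. Each product is a five-membered ring with nitrogen and sulfur side by side. In `Cc1cccc(-c2nscc2C)c1` the ring carbon with the methyl group stands next to the ring carbon with the aryl group; in `Cc1cccc(-c2cc(C)sn2)c1` it stands next to sulfur.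

What should you expect from the structures alone? The forecaster reasoned that S9 would be the soft, nucleophilic end of the dipole and that C8 would be the electrophilic end. The forecaster reasoned that the methyl group would push electron density toward C4. That pairing would join C4 to C8 and C3 to S9. The forecaster argued that C3 next to C8 would force the methyl group against the aryl ring, and that a methyl group beside the bare sulfur would cost nothing of the sort. The forecaster expected that the substituted carbon at sulfur path would have the lower barrier, and the forecaster guessed a size for the gap as well.

Unless something else is named, an energy here is an electronic energy at ωB97M-V/def2-TZVP on geometries from B3LYP-D3(BJ)/def2-SVP in the gas phase, and a barrier is counted from the separated molecules. On the computed barriers, the blind forecast that the substituted carbon at sulfur path would have the lower barrier holds: the barrier in electronic energy above the separated molecules at ωB97M-V/def2-TZVP//B3LYP-D3(BJ)/def2-SVP in the gas phase on the substituted carbon at carbon path, 13.6 kcal/mol, is higher than that on the substituted carbon at sulfur path, 12.3 kcal/mol. The blind forecast of 2.0 kcal/mol for the gap by which the substituted carbon at sulfur path would lie below the other, both barriers taken in electronic energy above the separated molecules at ωB97M-V/def2-TZVP//B3LYP-D3(BJ)/def2-SVP in the gas phase, came out 0.7 kcal/mol too large, which counts as a hit. In the calculation, the barrier in electronic energy above the separated molecules at ωB97M-V/def2-TZVP//B3LYP-D3(BJ)/def2-SVP in the gas phase of the substituted carbon at carbon path lies 1.3 kcal/mol above that of the substituted carbon at sulfur path. The substituted carbon at sulfur path is favoured over the substituted carbon at carbon path, of the paths computed.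

How do the two transition states compare? Bond orders are Wiberg bond orders in the IAO basis and charges are IAO charges, at B3LYP-D3(BJ)/def2-SVP. The transition state is early in both paths, and the two paths are about the same in the mean share of their change in bond order that the two forming bonds have made, the charge on C8 and the synchronicity, all at the transition state.

What about the two forming bonds taken one at a time? At the transition state of the substituted carbon at carbon path, S9-C4 and C8-C3 are about equally far along.

Read the alkyne carbons next: the calculation places a charge of -0.07 e on C3 at the transition state of the substituted carbon at carbon path and a charge of -0.22 e on C4. Across the fork stand a charge of 0.01 e on C3 at the transition state of the substituted carbon at sulfur path and a charge of -0.27 e on C4. Now turn to the sulfur atom: the charge on S9 at the transition state of the substituted carbon at sulfur path, 0.00 e, is more negative than that at the transition state of the substituted carbon at carbon path, 0.04 e.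

And the products? The reaction energy in electronic energy between the separate, relaxed molecules of the two sides at ωB97M-V/def2-TZVP//B3LYP-D3(BJ)/def2-SVP in the gas phase on the substituted carbon at sulfur path, -84.8 kcal/mol, is lower than that on the substituted carbon at carbon path, -83.1 kcal/mol.

Then comes a second pair of barriers, and the barrier in electronic energy above the separated molecules at B3LYP-D3(BJ)/def2-SVP in the gas phase on the substituted carbon at sulfur path, 8.1 kcal/mol, is lower than that on the substituted carbon at carbon path, 10.1 kcal/mol.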